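`FC(F)(F)[C:9]1=[C:7](c2ccncc2)[C@H:6]2CC[C@@H:8]1[C:2]2=[O:4]`

We begin with the bonds that have to be made and broken among C2, C6, C7, C8, C9 and O4, and you read them off the reaction as drawn: `FC(F)(F)[C:9]1=[C:7](c2ccncc2)[C@H:6]2CC[C@@H:8]1[C:2]2=[O:4]>>[O+:4]#[C-:2].FC(F)(F)[C:9]1=[CH:8]CC[CH:6]=[C:7]1c1ccncc1`. As drawn, from left to right, this step is a cheletropic loss of carbon monoxide from a cyclic ketone to a diene.

What are the molecules here? On the left stands a bicyclic ketone. Its carbonyl carbon, C2, is double-bonded to O4 and singly bonded to C6 and C8, and it carries nothing else. C6 and C8 are the bridgeheads of the bicycle. Two further links run between them: one passes through C7 and C9, which share a double bond, and the other is a pair of methylene groups. Leave the carbonyl bridge out of the count, and the rest of the bicycle is a six-membered ring. On the right you find carbon monoxide and a diene, and that six-membered ring is still there in the diene.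

Which bonds break? Two of them, C6-C2 and C8-C2, and both end on C2. That carbon leaves with O4 as carbon monoxide. Is anything joined that was apart? No, and the other changes are changes of bond order. C6-C7 rises to a double bond. C9-C8 rises to a double bond. C7-C9 drops to a single bond, and it is now the link between the two double bonds of the diene. C2-O4 rises to the triple bond of carbon monoxide.

What does this step bear at the reacting atoms? C9 carries a trifluoromethyl group. C7 carries a pyridine ring, joined through the ring carbon opposite its nitrogen. C6 and C8 each carry one hydrogen and one of the two methylene groups. The neighbours of the two bridgeheads therefore differ as drawn: C8 stands next to the carbon with the trifluoromethyl group, and C6 stands next to the carbon with the pyridine ring. In the diene, C7 and C9 are the inner carbons, and C6 and C8 are its ends.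

How far have C6-C2 and C8-C2 come at the saddle point of this path?

At B3LYP-D3(BJ)/def2-SVP in the gas phase: electronic energies, counted from the minimum at the reactant end of the path; a bond's progress is the share made of its change in Wiberg bond order between the path's two ends. 34.7 kcal/mol up to the saddle point, +7.8 kcal/mol from end to end of the path. The saddle point in numbers: C6-C2 2.08 Å (bond order 0.41) and C8-C2 2.13 Å (bond order 0.38). 57%: so far, on the mean, the two breaking bonds have come at the saddle point; over 333 steps of the class, computed alike, the median is 58%, and the middle eight tenths run from 56% to 60%: this step lies at the lower edge of that span, within a point of its end. These steps split at their median reaction energy, +28.4 kcal/mol: the less uphill half has its saddle points at a median of 57%, the other half at 58%: within a point of each other: in this class the two halves do not part; this step is of the less uphill half. Beside two other classes computed alike, from the most downhill on, each with its median reaction energy and the median of how far the bonds have come at its saddle points: 222 steps of the kind a diimide reduction of an alkene: -71.4 kcal/mol, 21%; 142 steps of the kind a loss of carbon dioxide from a beta-lactone ([2+2] cycloreversion to an alkene): -14.7 kcal/mol, 59%; this step's own class, 333 steps: +28.4 kcal/mol, 58%. Eight of ten or more of the steps of this step's class keep within 2 points of its median; allow for as much on a next step of the class.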